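`[CH2:8]=[NH+:9][CH2-:7].C[C:5](C)=[CH:4]CC#N`

Five atoms make up the ring in which the bonds change: C8, N9 and C7 on one partner, C4 and C5 on the other. The reaction as drawn is `[CH2:8]=[NH+:9][CH2-:7].C[C:5](C)=[CH:4]CC#N>>C[C:5]1(C)[CH2:8][NH:9][CH2:7][C@@H:4]1CC#N`. As drawn, from left to right, this step is a 1,3-dipolar cycloaddition of an azomethine ylide to an alkene.

Start with the left-hand partner, as I would with any scheme. It is a chain of three atoms. N9 sits in the middle, carrying a hydrogen and the formal positive charge. C8 is a methylene end joined to N9 by a double bond, and C7 is the other methylene end, carrying the formal negative charge. The right-hand partner has its double bond between C4 and C5. C5 carries two methyl groups, and C4 carries one hydrogen and the cyanomethyl group.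

The labels say which ends meet: C8 goes to C5, the carbon with the two methyl groups, and C7 goes to C4. So two new bonds form, C8-C5 and C7-C4. C8-N9 drops to a single bond, and C5-C4 drops to a single bond. The drawn product is a saturated ring of five atoms, with a neutral N9 still carrying its hydrogen, two methyl groups on C5 and the cyanomethyl group on C4. The transition state in this calculation is the exo one.

Two conventions come ahead of the numbers. What follows is electronic energy at B3LYP-D3(BJ)/def2-SVP in the gas phase, with each barrier counted from the complex of the two partners, wherever nothing else is named. Bond orders are Wiberg bond orders in the IAO basis and charges are IAO charges. Along the path the bonds change in one stage.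

Where on the path does the transition state lie? 32% of the stretch of the path in which the bonds change lies before the transition state.

Look now at the two pairs of carbons that are to bond, C8 with C5 and C7 with C4. 32% of the way along the stretch of the path in which the bonds change, the electronic energy at B3LYP-D3(BJ)/def2-SVP in the gas phase lies 3.7 kcal/mol above the complex of the two partners; C8-C5 measures 2.45 Å (bond order 0.24), C7-C4 measures 2.54 Å (0.23).

How high is the barrier? The calculation gives a 3.7 kcal/mol barrier at B3LYP-D3(BJ)/def2-SVP in the gas phase, in electronic energy, above the complex of the two partners. Right beside it stands a 5.2 kcal/mol barrier at ωB97M-V/def2-TZVP//B3LYP-D3(BJ)/def2-SVP in the gas phase, in electronic energy, above the complex of the two partners.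

How far have the bond changes come at the transition state? Judged by how far the bond changes have come at the transition state, 23% on average (under 40% early, over 60% late), the transition state is early; the per cent of the stretch says where it lies on the way, which is another measure.

Past that, look again at C8 and C5, and at C7 and C4. 99% of the way along the stretch of the path in which the bonds change, the electronic energy at B3LYP-D3(BJ)/def2-SVP in the gas phase lies 47.8 kcal/mol below the complex of the two partners; C8-C5 measures 1.65 Å (bond order 0.93), C7-C4 measures 1.76 Å (0.91). At 99% of that stretch the path is not yet at its end: the energy there lies 12.0 kcal/mol above the minimum at the product end of the path. The step as a whole comes out at a -59.8 kcal/mol reaction energy at B3LYP-D3(BJ)/def2-SVP in the gas phase, in electronic energy, between the minima at the two ends of the path. With the geometries unchanged, a better level, ωB97M-V/def2-TZVP, gives this step a reaction energy of -68.3 kcal/mol.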